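Start with what the drawing shows. The reactant `[CH2:1]=[CH:6][CH2:5][O:7][c:2]1cc[cH:11][c:4](F)[cH:9]1` is a benzene ring carrying an allyloxy group on C2 and a fluorine on C4. Between these two ring carbons sits C9, which bears only a hydrogen. The oxygen O7 is tied to the allyl methylene C5, then comes C6, and the chain ends in the terminal methylene C1. In the product `[CH2:5]=[CH:6][CH2:1][C@H:9]1[C:2](=[O:7])C=C[CH:11]=[C:4]1F` the allyl group hangs on C9 through C1, and O7 is a carbonyl oxygen on C2.

The bookkeeping is simple. C9-C1 forms and O7-C5 breaks. C2-O7 rises to a double bond, C5-C6 rises to a double bond, and C6-C1 drops to a single bond. The six atoms C9, C2, O7, C5, C6 and C1 make up the ring of the transition state, and the path studied here is the boat. C9 becomes a stereocentre with four different neighbours, one of them the fluorine-bearing C4.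

What would one guess from the drawing alone? The forecaster reasoned that the ring gives up its special stabilisation on the way to the dienone, and that this should cost energy. It thought that the boat arrangement would add an eclipsing penalty. The forecaster argued that the fluorine next door to C9 would repel the incoming allyl end and pull density away from the ring carbon, so the climb should be greater than on a chair path. On timing, the forecaster held that the bond to oxygen is weaker than the carbon-carbon bond being made (a mistake, as that new bond in the dienone is the weaker of the two), and that the ring carbon would be a reluctant partner. Breaking was therefore expected to run in front of making. The forecaster pictured a transition state about midway between the two ends, and it expected a single pass with no intermediate.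

Now the walk along the path. Two conventions come in here: unless something else is named, an energy here is an electronic energy at B3LYP-D3(BJ)/def2-SVP in the gas phase, and a barrier is counted from the minimum at the reactant end of the path; and the bond orders are of Wiberg's kind, in the IAO basis and the charges are IAO charges.

Look at the two ends of the six-membered array near the reactant side, the oxygen-allyl link and the gap between C1 and C9: at 3% of the stretch of the path in which the bonds change the electronic energy at B3LYP-D3(BJ)/def2-SVP in the gas phase is 16.7 kcal/mol above the minimum at the reactant end of the path, with C9-C1 at 2.67 Å (bond order 0.03), O7-C5 at 1.53 Å (0.85).

The next thing to ask is how high the top of the path stands. The calculation gives a barrier of 37.3 kcal/mol in electronic energy above the minimum at the reactant end of the path at B3LYP-D3(BJ)/def2-SVP in the gas phase. On the same geometries, the second method gives a barrier of 44.1 kcal/mol in electronic energy above the minimum at the reactant end of the path at ωB97M-V/def2-TZVP//B3LYP-D3(BJ)/def2-SVP in the gas phase. On the height, the blind forecast of 37.0 kcal/mol for the barrier in electronic energy above the minimum at the reactant end of the path at B3LYP-D3(BJ)/def2-SVP in the gas phase came out 0.3 kcal/mol too low, which counts as a hit.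

Where on the path does that top lie? On its position, the blind forecast that the transition state would be central holds: judged by how far the bond changes have come, the transition state is central.

Do the two bonds move as a pair? On the sequence, the forecast that O7-C5 would change before C9-C1 along the path holds: along the path C9-C1 lags behind O7-C5.

Is there any resting place on the way across? On the form of the path, the forecast that the path would run in one stage holds: the path runs in one stage.

Now look at the same two contacts near the dienone side: at 96% of the stretch of the path in which the bonds change the electronic energy at B3LYP-D3(BJ)/def2-SVP in the gas phase is 23.7 kcal/mol above the minimum at the reactant end of the path, with C9-C1 at 1.71 Å (bond order 0.84), O7-C5 at 2.51 Å (0.03).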